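`CCC/[C:7](C)=[S+:9]/[O-:4].C[C:6]#[C:5]Br>>CCC[C@:7]1(C)[S:9][O:4][C:5](Br)=[C:6]1C`

`C/[C:7](c1c(F)c(F)c(F)c(F)c1F)=[S+:9]\[O-:4].C[C:6]#[C:5]Br>>C[C@@:7]1(c2c(F)c(F)c(F)c(F)c2F)[S:9][O:4][C:5](Br)=[C:6]1C`

As drawn, from left to right, either reaction is a 1,3-dipolar cycloaddition of a sulfine (a thiocarbonyl oxide) to an alkyne.

The single change between the two structures is one group on C7: a propyl chain in the propyl member, a pentafluorophenyl ring in the pentafluorophenyl member. Propyl is a straight chain of three carbons; pentafluorophenyl is a benzene ring with fluorine on five of its carbons, joined to C7 through the sixth. Everything else is the same in both members. C7 also carries a methyl group and is double-bonded to S9, and S9 is bonded to O4; the drawing puts a positive charge on S9 and a negative charge on O4. The partner is the same alkyne in both members: C5 and C6 are joined by a triple bond, C5 carries bromine and C6 carries a methyl group. Two bonds form: C7-C6 and O4-C5. C7-S9 drops to a single bond, and C6-C5 drops to a double bond. The changed group stands directly on C7, an atom of the new bond C7-C6. Each product is a neutral five-membered ring, running C7, S9, O4, C5, C6 and back to C7. In it, C5 keeps its bromine, C6 keeps its methyl group, and C7 is a stereocentre bearing methyl, the changed group, S9 and C6.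

The geometries come from B3LYP-D3(BJ)/def2-SVP for both levels; electronic energy and the gas phase apply to every barrier here; no lower barrier is named where the two lie within 1.0 kcal/mol; either member's barrier starts from the separated molecules. At B3LYP-D3(BJ)/def2-SVP the barrier is 17.8 kcal/mol for the propyl member and 15.7 kcal/mol for the pentafluorophenyl member; the gap is 2.1 kcal/mol, and the lower barrier is the pentafluorophenyl member's. The propyl member comes to a barrier of 27.1 kcal/mol at ωB97M-V/def2-TZVP, the pentafluorophenyl member to one of 25.9 kcal/mol; the pentafluorophenyl member's is the lower by 1.2 kcal/mol. The barriers move by +9.3 kcal/mol for the propyl member and by +10.2 kcal/mol for the pentafluorophenyl member between B3LYP-D3(BJ)/def2-SVP and ωB97M-V/def2-TZVP; the gap between the two, counted as the pentafluorophenyl member's barrier less the propyl member's, changes from -2.1 kcal/mol to -1.2 kcal/mol, by 0.9 kcal/mol. Over 562 counted pairs, made of 457 reactions of this class, the same change of level moves a barrier by 10.3 kcal/mol in the median and a pair's gap by 0.5 kcal/mol, sizes without sign; eight of ten gaps move by 1.1 kcal/mol or less; counted over the 276 pairs whose gap is called at B3LYP-D3(BJ)/def2-SVP: the same order at ωB97M-V/def2-TZVP in 214, the other order in none, too close to call in 62; this pair is one of those counted. Should a further pair of this class come up, the gap at ωB97M-V/def2-TZVP is usually found within 1.1 kcal/mol of the gap at B3LYP-D3(BJ)/def2-SVP; the barriers themselves move at least twice as far: 10.3 kcal/mol in the median against 0.5 kcal/mol; what is counted is what the change of level does to a pair's gap, not the error of either level. This pair's own move of the gap, 0.9 kcal/mol, lies within the 1.1 kcal/mol that covers eight cases of ten; and the order stands: the lower barrier is the pentafluorophenyl member's at B3LYP-D3(BJ)/def2-SVP and at ωB97M-V/def2-TZVP.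

How often such an estimate holds was counted on some computed cases of the class; for further cases it may hold less often.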